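Begin with what the forecaster could see, and what it could not. It had the structures, the bonds that change, the level and the medium in front of it. It had no number from the calculation. You start from the same place, so look at the reaction as drawn: `OC[c:5]1[n:2][n:9][cH:8][n:4][n:7]1.C[C:3]#[CH:1]>>C[C:3]1=[CH:1][C@H:8]2[N:9]=[N:2][C@:5]1(CO)[N:7]=[N:4]2`. As drawn, from left to right, this step is a Diels-Alder reaction of an azine with an alkyne. Partner A is `OC[c:5]1[n:2][n:9][cH:8][n:4][n:7]1`, which bears N2, N4, C5, N7, C8 and N9, and partner B is `[CH:1]#[C:3]C`, which bears C1 and C3.

Read the drawing with me. Partner A is a six-membered ring of four nitrogens and two carbons. C5 carries the hydroxymethyl group and C8 carries a hydrogen. Partner B has a triple bond between C3, which carries the methyl group, and the terminal carbon C1. What has to happen? C5-C3 forms and C8-C1 forms. In the product, three bridges join C5 and C8: C3 and C1 make up one, N2 and N9 a second, N7 and N4 the third, and each bridge is drawn with a double bond.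

So what can you say from the drawing alone? The forecaster reasoned that the ring of partner A would be very electron-poor, so that its lowest empty orbital should pair with the filled pi orbital of partner B. It thought the methyl group would raise that filled orbital only mildly. The forecaster judged the hydroxymethyl group roughly neutral, and it concluded that the ring would gain no special activation. Neither partner should do much to ease the climb, then.

And the two new bonds? The forecaster expected C8-C1 to be the shorter one at the transition state, since it would join the unsubstituted ring carbon to the terminal carbon of partner B. It expected C5-C3 to stay longer, since that bond would link the two substituted carbons. Both distances should remain long. The forecaster reasoned that this step should release energy in moderate measure, and it concluded that the transition state should be early.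

Now you can open the calculation. What does the saddle point look like? It has a single imaginary frequency of 483i cm-1, and along the path the bonds change in one stage. Take the bond between the two substituted carbons: the optimised structure has C5-C3 at 2.36 Å at the transition state. The forecast of 2.42 Å for C5-C3 proved 0.06 Å too long, which counts as a hit. Move across to the unsubstituted ring carbon, where the same structure has C8-C1 at 2.06 Å. The forecast of 2.22 Å for C8-C1 proved 0.16 Å too long.

How high is the climb to that structure? Unless something else is named, an energy here is an enthalpy at ωB97X-D/def2-TZVP on geometries from B3LYP-D3(BJ)/def2-SVP in the gas phase and a barrier is counted from the complex of the two partners. The calculation gives a barrier that comes to 23.5 kcal/mol in enthalpy above the complex of the two partners at ωB97X-D/def2-TZVP//B3LYP-D3(BJ)/def2-SVP in the gas phase. The blind forecast of 24.5 kcal/mol for the barrier in enthalpy above the complex of the two partners at ωB97X-D/def2-TZVP//B3LYP-D3(BJ)/def2-SVP in the gas phase proved 1.0 kcal/mol too high, which counts as a hit. For the step as a whole, the computed figure is a reaction energy of -31.7 kcal/mol in enthalpy between the minima at the two ends of the path at ωB97X-D/def2-TZVP//B3LYP-D3(BJ)/def2-SVP in the gas phase.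

Last question: how far along the path does the saddle point stand? The charges are IAO charges and the bond orders are of Wiberg's kind, in the IAO basis, at B3LYP-D3(BJ)/def2-SVP. For the two forming bonds you read C5-C3 with a bond order of 0.25 at the transition state and C8-C1 with a bond order of 0.39. Inside the ring of partner A, the same structure has N7-N4 with a bond order of 1.57 and N2-N9 with a bond order of 1.60. Partner B has C3-C1 with a bond order of 2.46. Now put each forming bond on its own scale: C5-C3 stands at 25% of its change in bond order, and C8-C1 stands at 37% of its change in bond order. The two forming bonds have made 31% of their change in bond order on average. The blind forecast that the transition state would be early holds: this is an early transition state.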